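The forecaster could see the drawn structures, the list of bonds that change, and the method to be used; it could see no energy, no length and no bond order. The reaction is `O=[C:2]([CH3:3])[C@@H:6]1[NH:1][CH2:7]1>>O=[C:2]=[CH:6][CH3:3].[NH:1]=[CH2:7]`. The reactant `O=[C:2]([CH3:3])[C@@H:6]1[NH:1][CH2:7]1` is a three-membered ring of C6, N1 and C7, and the ring carbon C6 carries an acetyl group whose carbonyl carbon is C2 and whose methyl carbon is C3. On the product side stand `O=[C:2]=[CH:6][CH3:3]` and `[NH:1]=[CH2:7]`. Reading one drawing against the other, C6-C7 breaks and C6-N1 breaks, so the ring is gone in the products. C3-C2 breaks and C3-C6 forms, so the methyl group sits on C6 in the product. C2-C6 rises to a double bond, and C7-N1 rises to a double bond.

The forecaster reasoned that C6 would be left divalent by the loss of both ring bonds were it not for the arriving methyl group. It pictured the step as a carbene-forming ring cleavage fused with a shift of the methyl group onto that carbon. The forecaster judged that breaking three bonds in one motion should be costly, and it thought that the acetyl group would offer little help to C6. A very high barrier was therefore expected. The forecaster argued that a step of this kind should have a late transition state, with the ring essentially open and the methyl group well advanced. For the two bonds to C3, the forecaster assumed a bridged arrangement in which both partial bonds would be of like length. It reasoned that the methyl shift would come behind the ring cleavage, and mistakenly took this to mean that the breaking bond should be somewhat longer than the forming one, though a lagging shift would, if anything, leave the breaking bond the shorter.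

The energies at B97-D3/def2-mSVP are enthalpies in the gas phase, each side as the set optimised it, the molecules of a side together as one complex: the energies and the saddle point come from the data set of Grambow, Pattanaik and Green, which checked that the motion of the imaginary mode fits the bonds that change and reports no path followed down from the saddle point. Ours, at B3LYP-D3(BJ)/def2-SVP on the set's geometries, are the bond orders (Wiberg, IAO basis), the IAO charges and any energy named at that level.

The ring comes before the methyl group in what follows. The calculation gives C6-C7 at 1.51 Å in the reactant and C6-N1 at 1.47 Å. At the saddle point it gives C6-C7 at 2.32 Å at the transition state and C6-N1 at 2.55 Å. The bond orders say how much of the ring remains there: the bond order of C6-C7 at the transition state, 0.17, and that of C6-N1, 0.13, are about the same. In shares of the whole change, C6-C7 has made 82% of its change in bond order at the transition state, and C6-N1 has made 87% of its change in bond order. The fragment that becomes the imine shows a bond order of 1.85 for C7-N1.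

The methyl group is the other part of the step. The calculation gives C3-C2 at 1.52 Å in the reactant, and for the new bond it gives C3-C6 at 1.51 Å in the products' complex. On the two bonds to C3 at the saddle point: C3-C2 at the transition state, 1.72 Å, is shorter than C3-C6, 2.10 Å. Their bond orders come out as a bond order of 0.64 for C3-C2 at the transition state and a bond order of 0.33 for C3-C6. In shares, C3-C2 has made 37% of its change in bond order, and C3-C6 has made 32% of its change in bond order. Setting ring against methyl group: at the transition state, C6-C7 is further along than C3-C2, and C6-N1 is further along than C3-C6 at the transition state. The bond between the carbonyl carbon and the ring carbon shows a bond order of 1.49 for C2-C6 at the transition state. The charge on the carbon at the centre of the change is given as C6 with a charge of -0.09 e in the reactant and as C6 with a charge of -0.26 e at the transition state. Over the whole set of bonds, the four forming and breaking bonds have made 60% of their change in bond order on average.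

The energies come next. The calculation gives a 68.8 kcal/mol barrier above the reactant. For the step as a whole it gives a 12.6 kcal/mol reaction energy. The way back has a reverse barrier of 56.1 kcal/mol above the products' complex.

The verdicts can now be taken item by item. On the height of the barrier: the blind forecast of 66.0 kcal/mol for the barrier came out 2.8 kcal/mol too low. On the forming bond to the methyl carbon: the blind forecast of 1.95 Å for C3-C6 at the transition state came out 0.15 Å too short, which counts as a hit. On the breaking bond to the methyl carbon: the forecast of 2.05 Å for C3-C2 came out 0.33 Å too long. On the position of the saddle point: the blind forecast that the transition state would be late does not hold: this is a central transition state.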